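How high is the barrier for this step, and what does its transition state look like?

Let us begin with what the forecaster could see, and what it could not. It had the structures, the bonds that change, the level and the medium. It had no number from the calculation: no energy, no length, no charge. Take the reaction as it was drawn: `FC(F)(F)Oc1cc[c:3]2c(c1)[c:4]([C:1](=[O:9])[O-:8])[n:5][o:6]2>>[O:9]=[C:1]=[O:8].FC(F)(F)Oc1cc[c:3]([O-:6])c([C:4]#[N:5])c1`. The step drawn here, read from left to right, is a Kemp decarboxylation, in which a 1,2-benzisoxazole-3-carboxylate loses carbon dioxide in one step as the N-O bond breaks.

Read the left side slowly. The anion has a carboxylate group on C4, with C1 as its carbon and O8 and O9 as its oxygens. C4 sits in a five-membered ring and is joined to N5. N5 is joined to O6, and O6 is joined to C3 of the benzene ring. A trifluoromethoxy group stands on that benzene ring and keeps its bonds. Two bonds break, C1-C4 and N5-O6. On the right side, C1 has left with O8 and O9 as carbon dioxide, C4 and N5 make up a cyano group, and O6 is an anionic oxygen on C3.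

The forecaster reasoned that the two cleavages would happen in one motion. The forecaster pictured the electron pair of C1-C4 becoming the third bond of the cyano group, and it reasoned that the pair of N5-O6 would end up on O6. The forecaster argued that the two cleavages would feed each other. The forecaster judged that this cooperation and a large driving force would ease the climb. Carbon dioxide loss should be the primary motion, so the forecaster expected the carbon-carbon bond to be well stretched at the transition state. The nitrogen-oxygen bond should trail it slightly, and the forecaster expected that bond to be elongated well beyond its reactant value. The forecaster reasoned that charge would be partly delocalized onto the ring, so the structure should be neither reactant-like nor product-like. The forecaster concluded that the transition state would be central along the path.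

Now for the energies: the level is ωB97M-V/def2-TZVP//B3LYP-D3(BJ)/ma-def2-SVP (with p functions on hydrogen) in a conductor-like polarizable continuum model of acetonitrile and the energies are given in electronic energy, unless something else is named; a barrier is counted from the minimum at the reactant end of the path; the geometries were optimised in that medium too. The way over the saddle point costs a barrier in electronic energy above the minimum at the reactant end of the path at ωB97M-V/def2-TZVP//B3LYP-D3(BJ)/ma-def2-SVP (with p functions on hydrogen) in a conductor-like polarizable continuum model of acetonitrile that comes to 28.0 kcal/mol. The blind forecast of 18.0 kcal/mol for the barrier in electronic energy above the minimum at the reactant end of the path at ωB97M-V/def2-TZVP//B3LYP-D3(BJ)/ma-def2-SVP (with p functions on hydrogen) in a conductor-like polarizable continuum model of acetonitrile came out 10.0 kcal/mol too low. The step as drawn comes with a -25.5 kcal/mol reaction energy in electronic energy between the minima at the two ends of the path at ωB97M-V/def2-TZVP//B3LYP-D3(BJ)/ma-def2-SVP (with p functions on hydrogen) in a conductor-like polarizable continuum model of acetonitrile.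

Next, the saddle point itself, which carries a single imaginary frequency of 408i cm-1. Of the stretching of the two breaking bonds in the imaginary mode, C1-C4 makes up 47%. Start with the carbon-carbon bond: the reactant has C1-C4 at 1.53 Å at the reactant end of the path, and the saddle point has C1-C4 at 1.80 Å at the transition state. The forecast of 2.05 Å for C1-C4 came out 0.25 Å too long. Turning to the ring, the reactant has N5-O6 at 1.40 Å at the reactant end of the path, and the saddle point has N5-O6 at 2.10 Å at the transition state. The forecast of 1.75 Å for N5-O6 came out 0.35 Å too short.

How far have the bonds come? The charges are IAO charges and the bond orders are of Wiberg's kind, in the IAO basis, at B3LYP-D3(BJ)/ma-def2-SVP (with p functions on hydrogen). The saddle point shows a C1-C4 bond order of 0.50 at the transition state and an N5-O6 bond order of 0.37. The cyano carbon and the ring oxygen have a C4-N5 bond order of 2.14 and an O6-C3 bond order of 1.36. Around the departing carbon stand an O8-C1 bond order of 1.66 and an O9-C1 bond order of 1.66. On the ring oxygen, the reactant has a charge of -0.20 e on O6 at the reactant end of the path, and the saddle point has a charge of -0.50 e on O6 at the transition state. C1-C4 has made 45% of its change in bond order, and N5-O6 has made 66% of its change in bond order. The forecast that N5-O6 would trail C1-C4 does not hold: N5-O6 is ahead. The two breaking bonds have made 56% of their change in bond order on average. The blind forecast that the transition state would be central holds: the saddle point is central.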